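`C[C:9](=O)[C@:6]1(C2CC2)[CH:4]=[CH:1][CH:7]=[CH:8]1`

An acetyl group and a cyclopropyl group sit on the same ring carbon, C6, in the reaction `C[C:9](=O)[C@:6]1(C2CC2)[CH:4]=[CH:1][CH:7]=[CH:8]1>>C[C:9](=O)[C@H:4]1[C:6](C2CC2)=[CH:8][CH:7]=[CH:1]1`. The step drawn here, read from left to right, is a [1,5]-sigmatropic shift of an acyl group around a cyclopentadiene ring. In the reactant, C6 is the one saturated carbon of the five-membered ring. It bears four single bonds: to the carbonyl carbon C9, to a carbon of the cyclopropyl group, and to its ring neighbours C4 and C8. Read around the ring, the atoms run C6, C4, C1, C7, C8 and back to C6. Double bonds join C4 to C1 and C7 to C8, and the single bond C1-C7 lies between them. Each of these four alkene carbons bears one hydrogen. C9 bears a methyl group and a doubly bonded oxygen, and neither of these takes part in a bond change. The bond C9-C6 breaks and the new bond C9-C4 forms, so the acetyl group ends on the ring neighbour of its starting carbon. Within the ring, C4-C1 drops to a single bond and C7-C8 drops to a single bond, while C6-C8 rises to a double bond and C1-C7 rises to a double bond. The product is a new cyclopentadiene isomer whose saturated ring carbon is C4, bearing the acetyl group and its original hydrogen. C6 is now an alkene carbon bearing the intact cyclopropyl group as its one substituent.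

Both barriers are electronic energies in the gas phase, counted from the reactant at its lowest located minimum, on geometries from B3LYP-D3(BJ)/def2-SVP. 19.2 kcal/mol at M06-2X/def2-TZVP, 21.2 kcal/mol at ωB97M-V/def2-TZVP: this step's barrier moves by +2.0 kcal/mol between the two. In its class, 136 steps computed alike, the same change comes to +1.6 kcal/mol in the median and to between +1.2 kcal/mol and +1.9 kcal/mol in eight of ten: this step lies over the upper end of that span. For a next step of this class computed alike: add the class's median to the barrier at M06-2X/def2-TZVP and allow for 0.4 kcal/mol: in eight of ten or more of these steps the sum lay that near the barrier at ωB97M-V/def2-TZVP. On this step itself 19.2 kcal/mol with the median added gives 20.8 kcal/mol, 0.4 kcal/mol from the 21.2 kcal/mol at ωB97M-V/def2-TZVP: within that allowance; that allowance is the span's longer side: a step can lie beyond the nearer end of the span and within the allowance; taken as it is, the barrier at M06-2X/def2-TZVP misses that at ωB97M-V/def2-TZVP by 2.0 kcal/mol; this step is one of the 136 steps counted.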